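`COC(=O)[C:1](C)=[N+:5]=[N-:4].C1[CH:9]=[CH:7]1`

A methyl group and a methyl ester group sit on the reacting carbon C1 in `COC(=O)[C:1](C)=[N+:5]=[N-:4].C1[CH:9]=[CH:7]1>>COC(=O)[C@:1]1(C)[N:5]=[N:4][C@@H:7]2C[C@H:9]12`. The step drawn here, read from left to right, is a 1,3-dipolar cycloaddition of a diazo compound to an alkene. The left-hand partner, `COC(=O)[C:1](C)=[N+:5]=[N-:4]`, is the diazo compound: C1 is double-bonded to N5, which bears the formal positive charge, and N5 is double-bonded to the terminal N4, which bears the formal negative charge. The other partner, `[CH:7]1=[CH:9]C1`, is cyclopropene. Its alkene carbons C7 and C9 each carry one hydrogen, and a methylene carbon is joined to both of them. The product, `COC(=O)[C@:1]1(C)[N:5]=[N:4][C@@H:7]2C[C@@H:9]21`, is a fused bicyclic compound with no formal charges. Two new bonds stand in it, C1-C9 and N4-C7, and they close a five-membered ring of C1, N5, N4, C7 and C9. That ring shares the bond between C7 and C9 with a three-membered ring completed by the methylene carbon. C1-N5 drops to a single bond, and C9-C7 drops to a single bond. A double bond joins N5 and N4 in the product. The product as drawn has a defined configuration at C1, C7 and C9. A reaction energy is the difference between the separate, relaxed molecules of the two sides; electronic energies in the gas phase are used throughout; the geometries come from B3LYP-D3(BJ)/def2-SVP and stay the same at both levels. The reaction energy of this step is -54.2 kcal/mol at M06-2X/def2-TZVP, -59.3 kcal/mol at ωB97M-V/def2-TZVP, a shift of -5.1 kcal/mol. Among the 719 steps counted for this class, the same change of level shifts the reaction energy by -4.3 kcal/mol in the median, by -4.9 kcal/mol to -3.6 kcal/mol in eight of ten; this step is among those counted and lies under that span. For a further step in this class, its reaction energy at M06-2X/def2-TZVP less 4.3 kcal/mol stands for the one at ωB97M-V/def2-TZVP; 0.7 kcal/mol is the margin (how far that span reaches from its median); it is the shift's spread that the margin measures: how near either level comes to the true value is another matter. This step by the rule: -54.2 kcal/mol less 4.3 kcal/mol comes to -58.5 kcal/mol; the calculation at ωB97M-V/def2-TZVP has -59.3 kcal/mol; the difference, 0.8 kcal/mol, is outside the margin.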